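A: Start with the reactant as drawn, `C[B:7](C)[C@H:4]1[CH:9]=[CH:3][CH:8]=[C:1]1c1cccc(C#N)c1`. It is a ring of five carbon atoms with two double bonds. C4 is the one saturated ring atom, and it carries a hydrogen and the dimethylboron group, attached through B7. C4 has two ring neighbours. C1 bears the cyanophenyl group, with the cyano group meta to the bond to the ring, and C9 bears a hydrogen.

B: Which bonds are drawn double?

A: C1-C8 and C3-C9. The boron can move from C4 to either neighbour.

B: Take the move toward the aryl group.

A: That is the shift onto the substituted carbon, `C[B:7](C)[C@H:4]1[CH:9]=[CH:3][CH:8]=[C:1]1c1cccc(C#N)c1>>C[B:7](C)[C@@:1]1(c2cccc(C#N)c2)[CH:4]=[CH:9][CH:3]=[CH:8]1`. Here B7-C1 forms and B7-C4 breaks. C4-C9 and C8-C3 each rise to a double bond, while C1-C8 and C3-C9 each drop to a single bond. The product, `C[B:7](C)[C:1]1(c2cccc(C#N)c2)[CH:4]=[CH:9][CH:3]=[CH:8]1`, has a quaternary ring carbon, C1, bearing boron and the aryl group.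

B: And the move the other way?

A: That is the shift away from the group, `C[B:7](C)[C@H:4]1[CH:9]=[CH:3][CH:8]=[C:1]1c1cccc(C#N)c1>>C[B:7](C)[C@@H:9]1[CH:4]=[C:1](c2cccc(C#N)c2)[CH:8]=[CH:3]1`. Here B7-C9 forms and B7-C4 breaks. C4-C1 and C3-C8 each rise to a double bond, while C9-C3 and C8-C1 each drop to a single bond. In the product, `C[B:7](C)[C@H:9]1[CH:3]=[CH:8][C:1](c2cccc(C#N)c2)=[CH:4]1`, C9 bears boron and a hydrogen, and C1 keeps the aryl group and a double bond.

B: So the breaking bond is common to both paths, and the fork lies in the forming bond, B7-C1 or B7-C9. What would a forecaster working from the structures alone expect?

A: The forecaster reasoned that C9 would offer the boron a carbon bearing only hydrogen. It reasoned that the aryl group would stay on a double-bonded carbon on this path and would keep its conjugation with the diene. The forecaster argued that the other path would carry two costs. Boron with its two methyl groups would have to bridge toward a carbon already carrying an aryl ring. The forecaster thought that the quaternary carbon would take the aryl group out of conjugation, and that part of this loss would appear in the barrier. The forecaster expected that the shift away from the group would have the lower barrier, and that the gap would arise mainly from those two costs. What follows is electronic energy at ωB97M-V/def2-TZVP on geometries from B3LYP-D3(BJ)/def2-SVP in the gas phase wherever nothing else is named, with each barrier counted from the reactant at its lowest located minimum. On the direction, the blind forecast that the shift away from the group path would have the lower barrier holds: the barrier in electronic energy above the reactant at its lowest located minimum at ωB97M-V/def2-TZVP//B3LYP-D3(BJ)/def2-SVP in the gas phase on the shift away from the group path, 4.1 kcal/mol, is lower than that on the shift onto the substituted carbon path, 7.5 kcal/mol. The blind forecast of 3.5 kcal/mol for the gap by which the shift away from the group path would lie below the other, both barriers taken in electronic energy above the reactant at its lowest located minimum at ωB97M-V/def2-TZVP//B3LYP-D3(BJ)/def2-SVP in the gas phase, came out 0.1 kcal/mol too large, which counts as a hit.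

B: How far have the bonds come at each saddle point?

A: Bond orders are Wiberg bond orders in the IAO basis, at B3LYP-D3(BJ)/def2-SVP. B7-C1 has made 69% of its change in bond order at the transition state of the shift onto the substituted carbon path, and B7-C4 has made 61% of its change in bond order. Taking the pair, the two forming and breaking bonds have made 65% of their change in bond order on average.

B: And on the other path?

A: B7-C9 has made 61% of its change in bond order at the transition state of the shift away from the group path, and B7-C4 has made 52% of its change in bond order. For this pair, the two forming and breaking bonds have made 56% of their change in bond order on average.

B: Set the two paths side by side. What does the calculation say of them?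

A: The shift away from the group path is favoured over the shift onto the substituted carbon path, of the paths computed. In numbers, the barrier in electronic energy above the reactant at its lowest located minimum at ωB97M-V/def2-TZVP//B3LYP-D3(BJ)/def2-SVP in the gas phase of the shift away from the group path lies 3.4 kcal/mol below that of the shift onto the substituted carbon path.

B: Where does each saddle point stand along its own path?

A: The transition state of the shift onto the substituted carbon path is late, while the transition state of the shift away from the group path is central. Across the two paths, the mean share of their change in bond order that the two forming and breaking bonds have made at the transition state of the shift away from the group path, 56%, is smaller than that at the transition state of the shift onto the substituted carbon path, 65%. For the bond that both paths break, the share of its change in bond order that B7-C4 has made at the transition state of the shift onto the substituted carbon path, 61%, is larger than that at the transition state of the shift away from the group path, 52%.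

B: How evenly do the forming and breaking bonds share the change?

A: The synchronicity at the transition state of the shift onto the substituted carbon path, 0.94, and that at the transition state of the shift away from the group path, 0.92, are about the same.

B: What about the two products?

A: Relative to the common reactant, the reaction energy in electronic energy between the separate, relaxed molecules of the two sides at ωB97M-V/def2-TZVP//B3LYP-D3(BJ)/def2-SVP in the gas phase on the shift onto the substituted carbon path, 5.7 kcal/mol, is higher than that on the shift away from the group path, 1.7 kcal/mol.

B: Last, what do the barriers look like with the method that supplied the geometries?

A: The barrier in electronic energy above the reactant at its lowest located minimum at B3LYP-D3(BJ)/def2-SVP in the gas phase on the shift away from the group path, 5.3 kcal/mol, is lower than that on the shift onto the substituted carbon path, 9.7 kcal/mol.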